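`O=[N+]([O-])c1ccc([C:7]#[N+:6][CH2-:5])cc1.C1CC1[C:3]#[CH:8]`

Two bonds have to be made here, C7-C3 and C5-C8, and none has to be broken, as we see when we write out `O=[N+]([O-])c1ccc([C:7]#[N+:6][CH2-:5])cc1.C1CC1[C:3]#[CH:8]>>O=[N+]([O-])c1ccc([C:7]2=[N:6][CH2:5][CH:8]=[C:3]2C2CC2)cc1`. As drawn, from left to right, this step is a 1,3-dipolar cycloaddition of a nitrile ylide to an alkyne.

Let us walk round the atoms on the board. On the left, C5 is a methylene end bonded to N6, N6 carries a formal plus and C5 a formal minus, and C7 bears the ring with the nitro group. In the partner, C3 bears the cyclopropyl group and C8 bears one hydrogen. C3-C8 is a triple bond there and a double bond in the product, and N6-C7 likewise goes from a triple to a double bond. C7 ends up bonded to C3, and C5 to C8, so a five-membered ring closes through C7, N6, C5, C8 and C3.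

We find the geometries, the saddle point's and those of the minima on both sides, at B3LYP-D3(BJ)/def2-SVP; every other level here is a single point on them. How high does this saddle point stand? What do the other levels make of those structures? And how far does each one lie from the geometry's own level?

The level here is B3LYP-D3(BJ)/def2-SVP in the gas phase and the kind of energy electronic energy, save where another is named; a barrier is measured from the separated molecules. Our starting number is a barrier of 5.1 kcal/mol in electronic energy above the separated molecules at B3LYP-D3(BJ)/def2-SVP in the gas phase. We keep the structures and turn to the single points. The first brings a barrier of 11.1 kcal/mol in electronic energy above the separated molecules at B3LYP/6-31G(d)//B3LYP-D3(BJ)/def2-SVP in the gas phase. The second brings a barrier of 4.2 kcal/mol in electronic energy above the separated molecules at PBE0-D3(BJ)/def2-SVP//B3LYP-D3(BJ)/def2-SVP in the gas phase.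

Now we look at the two ends of the step, reactants on one side and product on the other. The calculation gives a reaction energy of -92.4 kcal/mol in electronic energy between the separate, relaxed molecules of the two sides at B3LYP-D3(BJ)/def2-SVP in the gas phase. The first single point brings a reaction energy of -88.0 kcal/mol in electronic energy between the separate, relaxed molecules of the two sides at B3LYP/6-31G(d)//B3LYP-D3(BJ)/def2-SVP in the gas phase. The second brings a reaction energy of -103.1 kcal/mol in electronic energy between the separate, relaxed molecules of the two sides at PBE0-D3(BJ)/def2-SVP//B3LYP-D3(BJ)/def2-SVP in the gas phase.

Back to the saddle point, where we set each single point beside the geometry's own level. Going from B3LYP-D3(BJ)/def2-SVP to B3LYP/6-31G(d)//B3LYP-D3(BJ)/def2-SVP, in electronic energy in the gas phase, raises the barrier, counted from the separated molecules, by 6.0 kcal/mol. For the second single point, going from B3LYP-D3(BJ)/def2-SVP to PBE0-D3(BJ)/def2-SVP//B3LYP-D3(BJ)/def2-SVP, in electronic energy in the gas phase, moves the barrier, counted from the separated molecules, by 0.9 kcal/mol, which counts as about the same.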